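`[CH2:3]=[N+:1]=[N-:5].C1COC([C:4]#[N:6])O1>>C1COC([C:4]2=[N:6][N:5]=[N:1][CH2:3]2)O1`

`CC(=O)[CH:3]=[N+:1]=[N-:5].C1COC([C:4]#[N:6])O1>>CC(=O)[C@H:3]1[N:1]=[N:5][N:6]=[C:4]1C1OCCO1`

Read from left to right, both reactions drawn here are of one class: each is a 1,3-dipolar cycloaddition of a diazo compound to a cyano group.

In both reactions the cyano compound is the same molecule: a dioxolane ring of five atoms, two of them oxygens, whose carbon between those oxygens carries the cyano group, with C4 triple-bonded to N6. This ring stays on C4 from start to end. The diazo unit is also common to both, a chain C3-N1-N5 with a formal positive charge on N1 and a formal negative charge on N5. The hydrogen member uses diazomethane, in which C3 bears two hydrogens. The acetyl member uses diazoacetone, in which an acetyl group takes the place of one of those hydrogens. That group is the one change between the members, and it stands directly on C3, an atom that gains a bond. Two bonds form: C3-C4 and N5-N6. No bond breaks outright; C3-N1 drops to a single bond and C4-N6 goes from triple to double. Each product holds a new five-membered ring of C3, C4, N6, N5 and N1, with a double bond N1-N5 and no formal charges.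

The zero of both barriers is the separated molecules; both kinds of energy are computed on one set of geometries, optimised at B3LYP-D3(BJ)/def2-SVP, with the harmonic frequencies from there; the level and the medium stay the same throughout: B3LYP-D3(BJ)/def2-SVP, in the gas phase; gaps of 1.0 kcal/mol or less are left uncalled; the free energies are for 298.15 K, each molecule taken as an ideal gas at 1 atm; the free energy, unlike the electronic energy, counts that two separate molecules give up free motion to reach one saddle point. The hydrogen member's barrier stands at 12.7 kcal/mol and the acetyl member's at 16.5 kcal/mol in electronic energy, a gap of 3.8 kcal/mol with the hydrogen member as the lower. In free energy one finds a barrier of 25.7 kcal/mol for the hydrogen member and of 30.6 kcal/mol for the acetyl member; the gap is 4.9 kcal/mol, and the lower barrier is the hydrogen member's. With the change of the kind of energy the hydrogen member's barrier moves by +13.0 kcal/mol and the acetyl member's by +14.1 kcal/mol; the acetyl member's barrier less the hydrogen member's makes a gap of +3.8 kcal/mol before the change and of +4.9 kcal/mol after, a move of 1.1 kcal/mol. Taking the counted pairs of the class together, 32 pairs of 31 reactions, the same change of the kind of energy moves a barrier by 13.7 kcal/mol in the median and a pair's gap by 0.7 kcal/mol, sizes without sign; eight of ten gaps move by 1.2 kcal/mol or less; 23 of the pairs have a gap that is called in electronic energy: in free energy the order is kept in 17 of these, turned round in none and too close to call in 6; this pair is one of those counted. As for a further pair of this class, carry the gap over from electronic energy to free energy unchanged and allow 1.2 kcal/mol, which covers eight cases of ten; a single barrier is another matter: its median move, 13.7 kcal/mol, is at least twice the gap's, 0.7 kcal/mol; none of these numbers says how accurate the harmonic treatment is. Worked on this pair: a move of 1.1 kcal/mol, within the allowance of 1.2 kcal/mol; and the order stands: the lower barrier is the hydrogen member's in electronic energy and in free energy.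

How often such an estimate holds was counted on some computed cases of the class; for further cases it may hold less often.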